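I start with the drawing. The reactant is `C[CH:8]1[CH2:7][NH:3][NH:9][C:1]1(C)C`, a saturated five-membered ring. I walk round it: C1, C8, C7, N3, N9, and back to C1. C1 carries two methyl groups. C8 carries one methyl group and one hydrogen. C7 is a plain methylene. N3 and N9 each carry one hydrogen and sit next to each other.

Now the products. One is `[H]/[N:3]=[NH+:9]/[C-:1](C)C`, which keeps C1, N9 and N3 in a chain, with a formal negative charge on C1 and a formal positive charge on N9. The other is `C[CH:8]=[CH2:7]`, which keeps C8 and C7. For that to happen, C1-C8 breaks and C7-N3 breaks. C8-C7 rises to a double bond, and so does N3-N9. The ring is cut at two places and two fragments leave.

What would one say from the structures alone? A forecaster who saw no numbers worked through it. The forecaster reasoned that the two breaking bonds are the pair a cycloaddition would make, so the path should run in one stage through one transition state. The forecaster mistakenly thought C1-C8 the weakest bond of the ring, since it joins the carbon with two methyl groups to a carbon with one, though the weakest is in fact N3-N9. It reasoned that C7-N3 would have less cause to stretch and would change afterwards. The forecaster argued that two sigma bonds are given up for a high-energy dipole and an alkene, so the transition state should be late and product-like. On the same grounds it expected a large barrier.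

Now I follow the computed path. Two conventions before anything else. For the energies, unless something else is named, an energy here is an electronic energy at B3LYP-D3(BJ)/def2-SVP in the gas phase, and a barrier is counted from the minimum at the reactant end of the path. For the bonds, bond orders are Wiberg bond orders in the IAO basis.

I want a look at the ring close to the top, with my eye on the two breaking bonds. There, at 51% of the stretch of the path in which the bonds change the electronic energy at B3LYP-D3(BJ)/def2-SVP in the gas phase is 48.6 kcal/mol above the minimum at the reactant end of the path, with C1-C8 at 2.27 Å (bond order 0.38), C7-N3 at 2.15 Å (0.45). I note both lengths and both bond orders side by side and move on.

How high is the top itself? The path passes over a 49.1 kcal/mol barrier in electronic energy above the minimum at the reactant end of the path at B3LYP-D3(BJ)/def2-SVP in the gas phase. On the same geometry, the second method yields a 59.1 kcal/mol barrier in electronic energy above the minimum at the reactant end of the path at ωB97M-V/def2-TZVP//B3LYP-D3(BJ)/def2-SVP in the gas phase. As to the height, the blind forecast of 52.0 kcal/mol for the barrier in electronic energy above the minimum at the reactant end of the path at B3LYP-D3(BJ)/def2-SVP in the gas phase was 2.9 kcal/mol too high.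

Where on the path does that top sit? The transition state comes at 56% of the stretch of the path in which the bonds change. On its position, the blind forecast that the transition state would be late holds: judged by how far the bond changes have come, the transition state is late.

Next I look beyond the top, where the two fragments are separating. I watch the same two bonds again. In the calculation, at 75% of the stretch of the path in which the bonds change the electronic energy at B3LYP-D3(BJ)/def2-SVP in the gas phase is 46.3 kcal/mol above the minimum at the reactant end of the path, with C1-C8 at 2.56 Å (bond order 0.14), C7-N3 at 2.42 Å (0.18).

Which of the two bonds goes when? I check where each passes its midpoint. C1-C8 reaches half of its change at 44% of the stretch of the path in which the bonds change, and C7-N3 reaches half of its change at 46% of that stretch. Concerning the sequence, the blind forecast that C1-C8 would change before C7-N3 along the path does not hold: along the path C1-C8 and C7-N3 change together.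

One question is left, the shape of the whole path. The forecast that the path would run in one stage holds: the path runs in one stage.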